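`O=[C:1]1[CH2:8][CH:3]=[C:2](c2ncco2)[C@H:7](c2ccccc2)[O:6]1`

Start with the bonds that have to be made and broken, and look for C8-C1 and C7-O6 in the labelled reaction: `O=[C:1]1[CH2:8][CH:3]=[C:2](c2ncco2)[C@H:7](c2ccccc2)[O:6]1>>O=[C:1]=[O:6].c1ccc(/[CH:7]=[C:2](/c2ncco2)[CH:3]=[CH2:8])cc1`.

As drawn, from left to right, this step is a retro-hetero-Diels-Alder loss of carbon dioxide from a 3,6-dihydro-2-pyranone to a diene.

What is the starting molecule? Its ring has six atoms: O6, C1, C8, C3, C2 and C7. C1 is the carbonyl carbon: it bears the oxygen outside the ring and is bonded to O6 and to C8. C8 is a methylene carbon between C1 and C3. C3 bears one hydrogen and is double-bonded to C2. C2 carries an oxazole ring, attached through the oxazole carbon that lies between its nitrogen and its oxygen. C7, a stereocentre, bears one hydrogen and a phenyl ring, and it links C2 to O6.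

What has to change? C8-C1 breaks, and C7-O6 breaks. The ring opens, and C1 leaves with its two oxygens as carbon dioxide, in which O6-C1 rises to a double bond. And what is new in the diene? C8-C3 rises to a double bond, C2-C7 rises to a double bond, and C3-C2 drops to a single bond. C8 is now a methylene end, C7 bears its hydrogen and phenyl ring on a double bond to C2, and C2, with the oxazole ring, links the two double bonds.

In this class one molecule passes through the saddle point; level, geometries and harmonic frequencies: B3LYP-D3(BJ)/def2-SVP; an ideal gas, 298.15 K, 1 atm; barriers count from the reactant at its lowest located minimum. A Gibbs free energy of activation adds to the electronic barrier the changes in zero-point energy, thermal enthalpy and, times minus the temperature, entropy. For this step the calculation gives 39.5 kcal/mol in electronic energy and 36.7 kcal/mol in free energy: its correction is -2.8 kcal/mol. Taken alone the entropy term amounts to -0.4 kcal/mol; with one molecule, translation is kept and rotation nearly so, and what changes is vibration. Among 491 steps of this class the correction runs from -2.9 kcal/mol to -1.4 kcal/mol in four cases of five, with -2.2 kcal/mol as its median; the step told here lies inside that range. The rule to carry over: electronic barrier less 2.2 kcal/mol gives the barrier in free energy, within 0.8 kcal/mol for at least four in five counted steps. 39.5 kcal/mol less 2.2 kcal/mol leaves 37.3 kcal/mol; computed: 36.7 kcal/mol; the gap, 0.6 kcal/mol, lies inside the margin. This step's electronic barrier is better taken from ωB97M-V/def2-TZVP, which on the same geometries gives 46.9 kcal/mol.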